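I start with what the forecaster could see. It had the drawn structures, the list of bonds that change, the level and the medium. It had no number from the calculation. So let me look at the same drawing: `C1C[CH2:3][C@@H:4]2[C@H]1[C@@H:1]2[CH3:8]>>C1C[CH:3]=[CH:4][C@H]1[CH:1]=[CH2:8].[H][H]`.

The reactant is `[CH3:8][C@H:1]1[C@H]2CC[CH2:3][C@@H:4]12`, a three-membered ring joined to a five-membered ring, with a methyl group on C1. I read off the changes. C1-C4 breaks, and that opens the three-membered ring. C8-H8 breaks at the methyl group. C3-H3 breaks on the five-membered ring. H8-H3 forms, and dihydrogen leaves. C8-C1 rises to a double bond. C3-C4 rises to a double bond. The reacting atoms H3, C3, C4, C1, C8 and H8 close a ring of six.

Now the forecast. The forecaster reasoned that pushing out dihydrogen directly should be costly, since two bonds from carbon to hydrogen would have to give way at once. It expected the new bond between the hydrogens to be only partly made at the saddle point. The forecaster thought that opening the three-membered ring would give some of that cost back. It also expected the methyl group to turn H8 toward H3 without much penalty. Weighing these, the forecaster guessed its barrier. On geometry, the forecaster expected the methyl bond to H8 to be stretched but still partly intact. It expected the two hydrogens to be already close, since they should meet before the carbon-carbon bond cleaves. The forecaster judged that bond making and bond breaking would be roughly balanced, so it expected a central saddle point.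

Now the calculation. I take geometry before energy. The saddle point shows 0.95 Å for H8-H3 and 1.52 Å for C8-H8 and 2.10 Å for C1-C4 and 1.53 Å for C3-H3 at the transition state. I want starting values for the two guessed bonds. The calculation gives a C8-H8 distance of 1.10 Å at the reactant end of the path, and for the hydrogens an H8-H3 distance of 0.76 Å at the product end of the path.

How far has each bond gone? A convention is needed here: the bond orders are of Wiberg's kind, in the IAO basis and the charges are IAO charges, at B3LYP-D3(BJ)/def2-SVP. By that count, H8-H3 has covered 51% of the way to its product bond order at the transition state. For the three bonds that break, C8-H8, C1-C4 and C3-H3 are about equally far along at the transition state. As an overall figure, on average the four forming and breaking bonds stand at 59% of their change in bond order at the transition state. So H8-H3 trails the breaking bonds, and by this measure the guess that the hydrogens would meet before the carbon-carbon bond cleaves does not hold. The calculation also gives a synchronicity of 0.95 at the transition state. As for the course of events, along the path the bonds change in one stage.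

Now I need the height. The convention: what follows is electronic energy at ωB97M-V/def2-TZVP on geometries from B3LYP-D3(BJ)/def2-SVP in the gas phase wherever nothing else is named, with each barrier counted from the minimum at the reactant end of the path. The calculation gives a barrier of 72.0 kcal/mol in electronic energy above the minimum at the reactant end of the path at ωB97M-V/def2-TZVP//B3LYP-D3(BJ)/def2-SVP in the gas phase. For the whole step it gives a reaction energy of 32.1 kcal/mol in electronic energy between the minima at the two ends of the path at ωB97M-V/def2-TZVP//B3LYP-D3(BJ)/def2-SVP in the gas phase.

Now the verdicts, one at a time. On the height: the blind forecast of 58.0 kcal/mol for the barrier in electronic energy above the minimum at the reactant end of the path at ωB97M-V/def2-TZVP//B3LYP-D3(BJ)/def2-SVP in the gas phase came out 14.0 kcal/mol too low. On the new bond: the blind forecast of 1.02 Å for H8-H3 at the transition state came out 0.07 Å too long, which counts as a hit. On the methyl bond: the forecast of 1.45 Å for C8-H8 came out 0.07 Å too short, which counts as a hit. On where the saddle point lies: the blind forecast that the transition state would be central holds: the saddle point is central.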